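`C[C:2](/N=C\[CH:8]([C:3]#N)[NH2:6])=[O:7]`

Two bonds have to be made, C2-C3 and O7-H6, and two have to be broken, C8-C3 and N6-H6. In the reactant `C[C:2](/N=C\[CH:8]([C:3]#N)[NH2:6])=[O:7]` the carbon C8 carries both the cyano group, through C3, and the amino group, whose nitrogen is N6 and one of whose hydrogens is H6. The acetyl carbon C2 is double-bonded to O7 and stands at the other end of the chain, beyond the imine unit. In the product `[H]/[N:6]=[CH:8]/C=N\[C:2](C)([OH:7])[C:3]#N` the cyano group has moved to C2 and H6 has moved to O7. C2 is then a carbon with four single bonds, bearing a methyl group, a hydroxyl group and the cyano group. C2-O7 drops to a single bond, and C8-N6 rises to a double bond, which leaves a new imine at C8. All of this takes place in the same step, and at the saddle point the reacting atoms form a ring of six atoms: C2, C3, C8, N6, H6 and O7.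

How high is the barrier of a step that moves a cyano group and a hydrogen across the chain? What does it come to when other levels are applied as single points to the optimised structures? And what does the step cost between its two end minima? For the energies a convention is needed: the level is B3LYP-D3(BJ)/def2-SVP in the gas phase and the energies are given in electronic energy, unless something else is named; a barrier is counted from the minimum at the reactant end of the path.

For the barrier the calculation gives the following: on the geometries optimised at B3LYP-D3(BJ)/def2-SVP, the saddle point's and those of the minima on both sides, the barrier in electronic energy above the minimum at the reactant end of the path in the gas phase comes to 52.7 kcal/mol at B3LYP-D3(BJ)/def2-SVP, 56.1 kcal/mol at M06-2X/def2-TZVP and 55.2 kcal/mol at ωB97M-V/def2-TZVP.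

The reaction energy comes next. The calculation gives a 17.6 kcal/mol reaction energy in electronic energy between the minima at the two ends of the path at B3LYP-D3(BJ)/def2-SVP in the gas phase. The second level gives a 17.3 kcal/mol reaction energy in electronic energy between the minima at the two ends of the path at M06-2X/def2-TZVP//B3LYP-D3(BJ)/def2-SVP in the gas phase. The third level gives a 17.8 kcal/mol reaction energy in electronic energy between the minima at the two ends of the path at ωB97M-V/def2-TZVP//B3LYP-D3(BJ)/def2-SVP in the gas phase.

There remain the shifts of the barrier against the level of the geometries. According to the calculation, going from B3LYP-D3(BJ)/def2-SVP to M06-2X/def2-TZVP//B3LYP-D3(BJ)/def2-SVP, in electronic energy in the gas phase, raises the barrier, counted from the minimum at the reactant end of the path, by 3.5 kcal/mol. In the same way, going from B3LYP-D3(BJ)/def2-SVP to ωB97M-V/def2-TZVP//B3LYP-D3(BJ)/def2-SVP, in electronic energy in the gas phase, raises the barrier, counted from the minimum at the reactant end of the path, by 2.5 kcal/mol.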